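The groups on the reacting atoms can be read straight off the drawing: `CC(=O)[N-:3][N+:6](C)=[CH2:7].C[C:8](C)=[CH2:5]>>CC(=O)[N:3]1[N:6](C)[CH2:7][CH2:5][C:8]1(C)C`. The step drawn here, read from left to right, is a 1,3-dipolar cycloaddition of an azomethine imine to an alkene. In the azomethine imine, three atoms in a row take part. N3 carries an acetyl group and the formal negative charge; N6, next to it, carries a methyl group and the formal positive charge; C7 is a methylene end, tied to N6 by a double bond. The alkene has one plain methylene end, C5, and one end, C8, that carries two methyl groups. Two bonds form: C7-C5 joins the two methylene ends, and N3-C8 joins the acetyl-bearing nitrogen to the carbon with the two methyl groups. C7-N6 drops to a single bond, and C5-C8 drops to a single bond. What is new in the product is a five-membered ring holding N3, N6, C7, C5 and C8, with neither formal charge left. N3 now bears C8 as its third neighbour, and C8 bears no hydrogen: its four bonds run to N3, C5 and the two methyl groups. Measured from the separated molecules, the two barriers share one level, B3LYP-D3(BJ)/def2-SVP in the gas phase, which also gave geometries and harmonic frequencies; in this class two molecules meet at the saddle point. The zero-point energy is the vibrational energy left at absolute zero; the saddle point's share less the starting point's is added to the electronic barrier. For this step the calculation gives 7.1 kcal/mol in electronic energy and 8.4 kcal/mol with zero-point energy: its correction is +1.3 kcal/mol. +1.5 kcal/mol is the median correction over 101 of the class's steps, and +1.2 kcal/mol to +1.7 kcal/mol holds four in five of them; the step told here lies inside that range. The rule to carry over: electronic barrier plus 1.5 kcal/mol gives the barrier with zero-point energy, within 0.3 kcal/mol for at least four in five counted steps. Applied here the rule yields 8.6 kcal/mol, the calculation 8.4 kcal/mol; that leaves 0.2 kcal/mol, which is inside the margin.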